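`[BH3-:9][NH3+:4].Fc1c(F)c(F)c([C:1](C2CC2)=[O:5])c(F)c1F>>[BH2:9][NH2:4].Fc1c(F)c(F)c([C@H:1](C2CC2)[OH:5])c(F)c1F`

`[BH3-:9][NH3+:4].N#Cc1ccc([C:1](C2CC2)=[O:5])cc1>>[BH2:9][NH2:4].N#Cc1ccc([C@@H:1](C2CC2)[OH:5])cc1`

Taken from left to right as drawn, the one reaction is a transfer of two hydrogens from an amine borane to a carbonyl group and so is the other.

Same in both reactions: the left-hand side holds the amine borane, with B9 bonded to N4, H9 on B9 and H4 on N4, beside a ketone whose carbonyl carbon C1 carries a cyclopropyl ring and is double-bonded to O5. The right-hand side of both holds two molecules. One is the boron-nitrogen molecule, with two hydrogens left on B9 and two on N4; the formal charges drawn on those atoms on the left are absent here. The other is an alcohol, with the former H9 on C1 and the former H4 on O5.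

Two bonds are new on the right, H4-O5 and H9-C1. Two are gone, H4-N4 and B9-H9. C1-O5 drops to a single bond. All of this reads the same for the pentafluorophenyl member and the 4-cyanophenyl member.

The one changed group is the aryl ring on C1. In the pentafluorophenyl member, fluorine occupies all five free ring positions. In the 4-cyanophenyl member, the ring has a cyano group on the carbon opposite the one bonded to C1. On either side of either reaction, this group is attached directly to C1, an atom whose bonds change, and it is one atom away from O5. On the left, B9 and N4 belong to the other molecule.

Which member has the lower, that is the more negative, reaction energy is said only for differences above 1.0 kcal/mol; right-hand side less left-hand side, taken between the separate, relaxed molecules of the two sides: that is either member's reaction energy; the four reaction energies are computed at B3LYP-D3(BJ)/def2-SVP for the gas phase; the four numbers rest on the structures optimised at B3LYP-D3(BJ)/def2-SVP, on which the harmonic frequencies are computed at the same level; the zero-point-corrected energy of a molecule is its electronic energy together with what its harmonic vibrations hold at absolute zero.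

In electronic energy the reaction energy of the pentafluorophenyl member is -18.5 kcal/mol and that of the 4-cyanophenyl member -14.4 kcal/mol; the pentafluorophenyl member's reaction energy is the lower of the two, by 4.1 kcal/mol.

The pentafluorophenyl member has a reaction energy of -17.4 kcal/mol in the zero-point-corrected energy, the 4-cyanophenyl member one of -13.6 kcal/mol: the pentafluorophenyl member is lower in reaction energy by 3.8 kcal/mol.

The 4-cyanophenyl member's reaction energy less the pentafluorophenyl member's equals the energy of an exchange on paper, in which the 4-cyanophenyl member's reaction runs forwards and the pentafluorophenyl member's backwards.

The pentafluorophenyl member's reaction energy shifts by +1.1 kcal/mol between electronic energy and the zero-point-corrected energy; the 4-cyanophenyl member's shifts by +0.8 kcal/mol; that takes the difference from +4.1 kcal/mol to +3.8 kcal/mol: a change of 0.3 kcal/mol.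

For 271 pairs from 249 reactions of the class, the median sizes are 1.5 kcal/mol for the shift of a reaction energy and 0.2 kcal/mol for the change of a difference; in eight pairs out of ten the change stays at 0.4 kcal/mol or less; of 198 pairs with a lower member in electronic energy, that member is still the lower in the zero-point-corrected energy in 186, the other one in none, and the call is too close in 12; this pair is part of that count.

For one more pair from the class, take the difference in the zero-point-corrected energy to be its value in electronic energy: within 0.4 kcal/mol of that value eight times out of ten; the ranking is kept in 186 of 198 ranked pairs; for a single reaction energy the median shift is 1.5 kcal/mol, two times the difference's 0.2 kcal/mol or more; the 0.4 kcal/mol reflects how the differences scatter, not how accurate the harmonic treatment is.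

For this pair the rule is off by 0.3 kcal/mol, a miss within the 0.4 kcal/mol that covers eight pairs in ten; the pentafluorophenyl member stays the lower member, in electronic energy and in the zero-point-corrected energy.

How often such an estimate holds was counted on some computed cases of the class; for further cases it may hold less often.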